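Reading what sits at the reacting atoms in `C[CH:1]=[C:4]=O.C1C[CH:2]=[CH:6]1>>C[C@H:1]1[C:4](=O)[C@H:6]2CC[C@@H:2]12`: C1 carries a methyl group and a hydrogen, C4 carries the ketene oxygen, and C2 and C6 each carry a hydrogen and a methylene group. As drawn, from left to right, this step is a [2+2] cycloaddition of a ketene with an alkene to a cyclobutanone. The left side holds two molecules: methylketene, with a double bond between C1 and C4, and cyclobutene, with a double bond between C2 and C6. Cyclobutene is a four-membered carbon ring. The right side holds one molecule, a bicyclic ketone made of two fused four-membered rings. C1-C2 forms as a new bond, and C4-C6 forms as a new bond. C1-C4 drops to a single bond, and C6-C2 drops to a single bond; those two double bonds are what is gone. The new ring runs through C1, C2, C6 and C4, and C4 is its ketone carbon. The drawn product has stereocentres at C1, C2 and C6. Both reaction energies are taken between the separate, relaxed molecules of the two sides, the reactant side's energy being taken off the product side's; energies, geometries and harmonic frequencies alike come from B3LYP-D3(BJ)/def2-SVP, gas phase; in this class two molecules become one; 298.15 K, every species an ideal gas at 1 atm. The correction of this step is +16.7 kcal/mol: its reaction energy is -32.4 kcal/mol in electronic energy and -15.7 kcal/mol in free energy. The entropy term alone comes to +13.5 kcal/mol: the product is one molecule where two moved and turned freely, and that motion is now vibration; beside the entropy term stands +3.2 kcal/mol of zero-point energy and thermal enthalpy. Class aside, over 22,021 computed steps in which two molecules become one, none larger than 28 non-hydrogen atoms, +18.1 kcal/mol is the median correction, and from +16.1 kcal/mol to +19.7 kcal/mol lie four in five; for a similar step of a class not counted here: add 18.1 kcal/mol to its electronic reaction energy; margin 2.0 kcal/mol. That count is mostly of cycloadditions, though, and a whole class of any kind can lie outside its margin, often at about 15 kcal/mol. Set apart as this class, 85 counted steps show a median correction of +17.1 kcal/mol, with +16.0 kcal/mol to +18.3 kcal/mol for four in five; this step's own correction lies inside that range. The class's rule gives a further step's reaction energy in free energy as its electronic reaction energy plus 17.1 kcal/mol, give or take 1.2 kcal/mol (how far that range reaches from its median); the two margins come from how far the corrections scatter; the error of the level itself is in neither. Worked on this step, the rule by the count of molecules gives -14.3 kcal/mol; computed: -15.7 kcal/mol; 1.4 kcal/mol apart, inside the count's margin of 2.0 kcal/mol. The class's rule on this step: -32.4 kcal/mol plus 17.1 kcal/mol gives -15.3 kcal/mol, 0.4 kcal/mol from the computed -15.7 kcal/mol, inside the class's margin of 1.2 kcal/mol; here the class's rule comes nearer.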